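Look at what sits on the reacting carbons in `CO/[CH:8]=[CH:4]/[CH:6]=[CH:5]/C.N#C[C:7]#[CH:3]>>CO[C@@H:8]1[CH:4]=[CH:6][C@H:5](C)[C:7](C#N)=[CH:3]1`. The step drawn here, read from left to right, is a Diels-Alder reaction with an alkyne as the dienophile. On the left stand two molecules. The first is an open-chain diene, its carbons running C8, C4, C6, C5, with double bonds C4-C8 and C5-C6, both drawn trans. Its methoxy group sits on C8 and its methyl group on C5, one at each end of the diene. The second is a small alkyne: C7 carries a cyano group and C3 carries a hydrogen. On the right stands one molecule, built on a six-membered carbon ring. Two new single bonds close that ring. C5-C7 forms, joining the methyl-bearing carbon to the cyano-bearing carbon. C8-C3 forms, joining the methoxy-bearing carbon to the alkyne carbon that carries the hydrogen. No bond breaks outright. C4-C8 drops to a single bond, and so does C5-C6. C6-C4, a single bond in the diene, rises to a double bond. C7-C3, triple in the alkyne, is a double bond in the product. C8 and C5 are stereocentres in the product, each drawn with a defined configuration. In this class two molecules become one; energies, geometries and harmonic frequencies alike come from B3LYP-D3(BJ)/def2-SVP, gas phase; a reaction energy here is the product side's energy less the reactant side's, taken between the separate, relaxed molecules of the two sides. This step's reaction energy is -59.1 kcal/mol in electronic energy and -54.3 kcal/mol with zero-point energy: a correction of +4.8 kcal/mol. Every vibration keeps some energy even at absolute zero, its zero-point energy; one molecule made from two has more vibrations than the two had together. Class aside, over 22,029 computed steps in which two molecules become one, none larger than 28 non-hydrogen atoms, the median correction is +4.5 kcal/mol, four in five from +3.4 kcal/mol to +5.6 kcal/mol; for a similar step of a class not counted here: add 4.5 kcal/mol to its electronic reaction energy; margin 1.1 kcal/mol. That count is mostly of cycloadditions, though, and a whole class of any kind can lie outside its margin. Within the class, over 121 counted steps, the correction has its median at +4.5 kcal/mol; +3.7 kcal/mol to +5.2 kcal/mol holds four of five; the step told here stands inside that range. The class's rule gives a further step's reaction energy with zero-point energy as its electronic reaction energy plus 4.5 kcal/mol, give or take 0.8 kcal/mol, as far as that range reaches from the median; what the margin covers is the correction's spread, not the error of a reaction energy. For this step the count of molecules alone leads to -54.6 kcal/mol, the calculation to -54.3 kcal/mol: a gap of 0.3 kcal/mol, inside the count's margin of 1.1 kcal/mol. By the class's median, -59.1 kcal/mol plus 4.5 kcal/mol, the estimate for this step is -54.6 kcal/mol: a gap of 0.3 kcal/mol to the computed -54.3 kcal/mol, inside the class's margin of 0.8 kcal/mol; the two estimates are equally close.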